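The forecaster had the drawing of the reaction and the list of changing bonds, and it had no computed number. Energies and the geometry of the saddle point were out of its view. The drawing was this: `CC(=O)N(C)c1cc[c:7](-[c:5]2[n:2][o:9][c:3](=O)[o:1]2)s1>>CC(=O)N(C)c1cc[c:7]([N:2]=[C:5]=[O:1])s1.O=[C:3]=[O:9]`

As drawn, from left to right, this step is a loss of carbon dioxide from a dioxazolone to an isocyanate (the Lossen type).

What stands in the drawing? On the left, a five-membered ring holds C5, N2, O9, C3 and O1, and C3 also carries a carbonyl oxygen outside the ring. C5 is joined to C7 of a thiophene ring, and the other carbon next to sulfur bears the nitrogen of a methylated acetamide group. On the right stand an isocyanate on C7 and carbon dioxide made of C3, O9 and the carbonyl oxygen. Three bonds break, C7-C5, N2-O9 and C3-O1, and one forms, C7-N2.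

What did the forecaster make of this? From the drawing one would expect the weak nitrogen-oxygen bond to start the event. The forecaster reasoned that its cleavage would leave nitrogen short of electrons and that the thienyl group would relieve this by shifting from C5 to N2 in the same event. The forecaster thought that this group would migrate readily and that the barrier should lie somewhat under that of a phenyl analogue. At the saddle point C3-O1 was expected to be only moderately stretched and C7-N2 still long. The forecaster argued that the release of carbon dioxide should make the step strongly exothermic, and that this would push the saddle point toward the reactant side. It concluded that bond formation would trail the cleavage and that the structure would be early on the path.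

How long is the new bond at the saddle point? It finishes as C7-N2 measuring 1.37 Å at the product end of the path. The optimised structure has C7-N2 measuring 2.09 Å at the transition state. The forecast of 2.10 Å for C7-N2 came out 0.01 Å too long, which counts as a hit.

What of the ring carbon-oxygen bond? It starts as C3-O1 measuring 1.38 Å at the reactant end of the path. In the calculation the saddle point has C3-O1 measuring 1.95 Å at the transition state. The forecast of 1.75 Å for C3-O1 came out 0.20 Å too short.

And N2-O9 and C7-C5? The computed path starts from N2-O9 measuring 1.41 Å at the reactant end of the path and C7-C5 measuring 1.44 Å. The saddle point then holds N2-O9 measuring 1.98 Å at the transition state and C7-C5 measuring 1.49 Å.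

How far has each bond come at that point? By bond order is meant the Wiberg bond order in the IAO basis, by charge the IAO charge, at B3LYP-D3(BJ)/def2-SVP. The bond order of N2-O9 at the transition state, 0.33, and that of C3-O1, 0.30, are about the same. The bond order of N2-O9 at the transition state, 0.33, is smaller than that of C7-C5, 0.91. Within the departing unit the structure shows O9-C3 with a bond order of 1.63 at the transition state, and the fragment that stays shows C5-O1 with a bond order of 1.43. N2-O9 has made 67% of its change in bond order, and C3-O1 has made 69% of its change in bond order. C7-N2 has made 19% of its change in bond order, and C7-C5 has made 18% of its change in bond order. The four forming and breaking bonds have made 43% of their change in bond order on average. The structure has a synchronicity of 0.62 at the transition state. The blind forecast that the transition state would be early does not hold: the saddle point is central.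

What of the sequence along the path? The path has a single stage. Along the path C3-O1 and N2-O9 change together. Along the path C3-O1 changes before C7-N2, and along the path C7-C5 lags behind N2-O9.

Now the energy of the step. Energies are given in electronic energy with zero-point energy at ωB97M-V/def2-TZVP//B3LYP-D3(BJ)/def2-SVP in the gas phase and a barrier is counted from the minimum at the reactant end of the path, unless something else is named. The step carries a reaction energy that comes to -39.7 kcal/mol in electronic energy with zero-point energy between the minima at the two ends of the path at ωB97M-V/def2-TZVP//B3LYP-D3(BJ)/def2-SVP in the gas phase.

How high is the climb? Keeping the structures of the saddle point and of the minima on both sides as B3LYP-D3(BJ)/def2-SVP gave them, the barrier in electronic energy with zero-point energy above the minimum at the reactant end of the path in the gas phase is 36.1 kcal/mol at B3LYP-D3(BJ)/def2-SVP, 32.2 kcal/mol at B3LYP-D3(BJ)/def2-TZVP, 41.6 kcal/mol at M06-2X/6-311+G(d,p), 43.2 kcal/mol at PBE0-D3(BJ)/def2-SVP and 40.2 kcal/mol at ωB97M-V/def2-TZVP. The blind forecast of 31.0 kcal/mol for the barrier in electronic energy with zero-point energy above the minimum at the reactant end of the path at ωB97M-V/def2-TZVP//B3LYP-D3(BJ)/def2-SVP in the gas phase came out 9.2 kcal/mol too low.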